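`CC(=O)N[C@H]1C[C@@H:4]2[N:9]=[N:2][C@@:1]1(C)[N:8]=[N:7]2`

On seeing the structures the forecaster thought of a cycloreversion, with the bridge of N7 and N8 leaving as dinitrogen.

The reactant, `CC(=O)N[C@H]1C[C@H:4]2[N:7]=[N:8][C@:1]1(C)[N:2]=[N:9]2`, is a bicycle whose bridgeheads are C1 and C4. Three bridges of two atoms join them: N2 and N9, N8 and N7, and a two-carbon bridge that carries the acetamide group on the carbon next to C1. C1 also bears a methyl group, and C4 bears a hydrogen. Two bonds break, C1-N8 and N7-C4, and the pair N7 and N8 leaves as dinitrogen. What stays is the six-membered ring of `CC(=O)N[C@H]1C[CH:4]=[N:9][N:2]=[C:1]1C`. In it C1-N2 rises to a double bond, C4-N9 rises to a double bond, and N9-N2 drops to a single bond, while in the leaving pair N8-N7 rises to a triple bond.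

What would carry the step along? The forecaster expected a large driving force from the departure of so stable a molecule and from the conjugation of the two new carbon-nitrogen double bonds. It reasoned that such a driving force should ease the climb. It expected an early transition state, with both carbon-nitrogen bonds stretched and still short of broken.

Would the two ends behave alike? The forecaster argued that the quaternary C1 with its methyl group would support developing radical or cationic character better than the methine C4. It expected C1-N8 to stretch beyond N7-C4 at the transition state. The gap should be mild since the azo bridge would pull on both ends at once.

How high is the barrier, and what does the step give back? Energies are given in free energy (harmonic, 1 M) at ωB97M-V/def2-TZVP//B3LYP-D3(BJ)/def2-SVP in the gas phase, unless something else is named, and a barrier is counted from the reactant at its lowest located minimum. Over the whole step the calculation finds a -48.7 kcal/mol reaction energy in free energy (harmonic, 1 M) between the separate, relaxed molecules of the two sides at ωB97M-V/def2-TZVP//B3LYP-D3(BJ)/def2-SVP in the gas phase. The climb itself comes out as a 10.7 kcal/mol barrier in free energy (harmonic, 1 M) above the reactant at its lowest located minimum at ωB97M-V/def2-TZVP//B3LYP-D3(BJ)/def2-SVP in the gas phase. The blind forecast of 17.0 kcal/mol for the barrier in free energy (harmonic, 1 M) above the reactant at its lowest located minimum at ωB97M-V/def2-TZVP//B3LYP-D3(BJ)/def2-SVP in the gas phase was 6.3 kcal/mol too high.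

How far do the two bonds stretch? Take the bond at the methyl-bearing bridgehead. The optimised structures show C1-N8 measuring 1.48 Å at the reactant end of the path and C1-N8 measuring 1.83 Å at the transition state. The forecast of 2.05 Å for C1-N8 was 0.22 Å too long.

Now the bond at C4. Here the path has N7-C4 measuring 1.47 Å at the reactant end of the path and N7-C4 measuring 1.79 Å at the transition state. The forecast of 1.95 Å for N7-C4 was 0.16 Å too long.

What does the transition state look like in its bonding? By bond order is meant the Wiberg bond order in the IAO basis, by charge the IAO charge, at B3LYP-D3(BJ)/def2-SVP. The two breaking bonds show a bond order of 0.54 for C1-N8 at the transition state and a bond order of 0.58 for N7-C4. The carbon-nitrogen bonds of the ring reach a bond order of 1.26 for C1-N2 and a bond order of 1.27 for C4-N9. The leaving nitrogen pair shows a bond order of 2.33 for N8-N7, and the nitrogen pair of the ring shows a bond order of 1.54 for N9-N2.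

Where on the path does this structure stand? The path runs in one stage, and along the path C1-N8 and N7-C4 change together. The yardstick for position is the share of each breaking bond's change. C1-N8 has made 44% of its change in bond order at the transition state, and N7-C4 has made 40% of its change in bond order. C1-N8 and N7-C4 are about equally far along at the transition state. On average the two breaking bonds stand at 42% of their change in bond order at the transition state. The blind forecast that the transition state would be early does not hold: the transition state is central.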